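Which bonds have to be made and broken in `Brc1ccc([C@@H:8]2[CH:7]=[CH:2][S:1]2)cc1>>Brc1ccc(/[CH:8]=[CH:7]/[CH:2]=[S:1])cc1`, and how high is the barrier of this step?

S1-C8 has to break, S1-C2 rises to a double bond, C7-C8 rises to a double bond, and C2-C7 drops to a single bond. As drawn, from left to right, this step is a four-electron ring opening of a 2H-thiete. The reactant, `Brc1ccc([C@@H:8]2[CH:7]=[CH:2][S:1]2)cc1`, is a four-membered ring of one sulfur and three carbons. S1 is bonded to C2 and to C8, C2 is doubly bonded to C7, and C7 is singly bonded to C8. C8 is the saturated ring carbon and a stereocentre, and it bears one hydrogen and a para-bromophenyl group. C2 and C7 each bear one hydrogen. The product, `[S:1]=[CH:2]/[CH:7]=[CH:8]/c1ccc(Br)cc1`, is an open-chain thioaldehyde. S1 is now a terminal sulfur on the thioaldehyde carbon C2, and C8 is now an alkene carbon that carries the para-bromophenyl group, drawn trans to C2 across the new double bond. Electronic energies in the gas phase, barriers from the reactant at its lowest located minimum; both levels on geometries from B3LYP-D3(BJ)/def2-SVP. This step's barrier reads 14.5 kcal/mol at B3LYP-D3(BJ)/def2-SVP and 22.3 kcal/mol at ωB97M-V/def2-TZVP, a move by +7.8 kcal/mol. Computed alike, 106 steps of its class show a median move of +6.3 kcal/mol; eight of ten moves range from +5.5 kcal/mol to +7.8 kcal/mol: this step lies at the upper edge of that span. Take the barrier at B3LYP-D3(BJ)/def2-SVP of a next step computed alike and add the median of its class; the barrier at ωB97M-V/def2-TZVP should lie within 1.5 kcal/mol of that: the sum lay that near in eight of ten or more of the steps counted. This step's own barriers, 14.5 kcal/mol at B3LYP-D3(BJ)/def2-SVP and 22.3 kcal/mol at ωB97M-V/def2-TZVP, differ by 7.8 kcal/mol; with the median added the sum reads 20.8 kcal/mol and misses by 1.5 kcal/mol: within the allowance. The 106 steps counted include this step.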